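Which way round does this nitrile oxide add to this alkyne, and how high is the barrier each way?

Begin with the two molecules as drawn. In `C[C:6]#[N+:7][O-:1]`, C6 carries a methyl group and is joined by a triple bond to N7, and N7 carries O1, which bears the formal negative charge. In `COC[C:5]#[CH:3]`, a triple bond links C5 and C3. C5 carries the methoxymethyl group, and C3 is the terminal carbon with its one hydrogen. Each molecule brings two reacting ends, so the two can meet in two orientations, and each orientation closes a five-membered ring.

In one orientation, written `C[C:6]#[N+:7][O-:1].COC[C:5]#[CH:3]>>COC[c:5]1[c:6](C)[n:7][o:1][cH:3]1`, C6-C5 and O1-C3 form. The product `COC[c:5]1[cH:3][o:1][n:7][c:6]1C` has the methyl-bearing C6 and the methoxymethyl-bearing C5 as ring neighbours, and the name of this route is the substituted carbon at carbon path. In the other orientation, written `C[C:6]#[N+:7][O-:1].COC[C:5]#[CH:3]>>COC[c:5]1[o:1][n:7][c:6](C)[cH:3]1`, C6-C3 and O1-C5 form. The product `COC[c:5]1[cH:3][c:6](C)[n:7][o:1]1` has C5 bonded to the ring oxygen, and the name of this route is the substituted carbon at oxygen path.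

What might one foresee from the drawings alone? The forecaster reasoned that C6 would be the electrophilic end of the nitrile oxide and O1 its nucleophilic end. The forecaster reasoned that the terminal carbon C3 would carry the largest frontier orbital coefficient. The forecaster argued that the methoxymethyl group and the methyl on C6 would approach each other directly on the substituted carbon at carbon path. The forecaster expected that the substituted carbon at oxygen path would have the lower barrier.

One convention comes in here: unless the sentence names something else, read every energy as electronic energy at ωB97M-V/def2-TZVP on geometries from B3LYP-D3(BJ)/def2-SVP in the gas phase and every barrier as measured from the separated molecules. Now the two barriers. The blind forecast that the substituted carbon at oxygen path would have the lower barrier does not hold: the barrier in electronic energy above the separated molecules at ωB97M-V/def2-TZVP//B3LYP-D3(BJ)/def2-SVP in the gas phase on the substituted carbon at oxygen path, 13.3 kcal/mol, and that on the substituted carbon at carbon path, 14.0 kcal/mol, are about the same. Set side by side, the barrier in electronic energy above the separated molecules at ωB97M-V/def2-TZVP//B3LYP-D3(BJ)/def2-SVP in the gas phase of the substituted carbon at carbon path and that of the substituted carbon at oxygen path lie 0.7 kcal/mol apart, which counts as about the same. The substituted carbon at oxygen path and the substituted carbon at carbon path lie too close to name a winner.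

Let us look at the two saddle points themselves. On each path the reacting atoms form a ring of five atoms. The optimised structure on one route has C6-C5 at 2.24 Å and O1-C3 at 2.27 Å at the transition state of the substituted carbon at carbon path. Its counterpart on the other route has C6-C3 at 2.20 Å and O1-C5 at 2.39 Å at the transition state of the substituted carbon at oxygen path.

Distances alone leave open how much bonding has developed, and a bond order supplies that measure: the bond orders are of Wiberg's kind, in the IAO basis, at B3LYP-D3(BJ)/def2-SVP. Take the route that joins C6 to C5. C6-C5 has made 22% of its change in bond order at the transition state of the substituted carbon at carbon path, and O1-C3 has made 19% of its change in bond order. C6-C5 and O1-C3 are about equally far along at the transition state of the substituted carbon at carbon path. Now the route that joins C6 to C3. C6-C3 has made 22% of its change in bond order at the transition state of the substituted carbon at oxygen path, and O1-C5 has made 15% of its change in bond order. As for the position of the saddle point along the reaction, the transition state is early in both paths.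

The two products remain to be compared. For the overall step, the reaction energy in electronic energy between the separate, relaxed molecules of the two sides at ωB97M-V/def2-TZVP//B3LYP-D3(BJ)/def2-SVP in the gas phase on the substituted carbon at oxygen path, -85.4 kcal/mol, and that on the substituted carbon at carbon path, -84.4 kcal/mol, are about the same. The barriers can also be read at a second level of theory, and there the barrier in electronic energy above the separated molecules at B3LYP-D3(BJ)/def2-SVP in the gas phase on the substituted carbon at oxygen path, 9.3 kcal/mol, and that on the substituted carbon at carbon path, 9.0 kcal/mol, are about the same.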